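In `C[C@@H]1[C@@H]([N+](=O)[O-])[C@:4]2(C)[N:8]=[CH:3][C@H:9]1[N:2]=[N:6]2>>C[C@@H]1[C@@H]([N+](=O)[O-])[C:4](C)=[N:8][CH:3]=[CH:9]1.[N:2]#[N:6]` the bonds to be broken are C4-N6 and N2-C9, and the other bonds that change already stand between their atoms.

The step drawn here, read from left to right, is a retro-Diels-Alder loss of dinitrogen from the bicyclic adduct of an azine and an alkene.

What is the reactant? `C[C@H]1[C@H:9]2[CH:3]=[N:8][C@:4](C)([N:6]=[N:2]2)[C@@H]1[N+](=O)[O-]` is a bicycle with two bridgehead carbons, C4 and C9, joined by three bridges of two atoms each. One bridge is N8 and C3, linked by a double bond. A second bridge is N6 and N2, also linked by a double bond. The third bridge is a pair of saturated carbons bonded to each other. Any two bridges close a six-membered ring, so the bicycle holds three such rings.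

What sits on and next to the reacting atoms? C4 carries a methyl group. Its other neighbours are N6, N8 and the saturated carbon that bears the nitro group. C9 carries one hydrogen. Its other neighbours are N2, C3 and the saturated carbon that bears the second methyl group. C3 carries one hydrogen as well. N2, N6 and N8 carry neither hydrogen nor substituent. The nitro group is attached through its nitrogen, and the only formal charges of the molecule lie in that group: plus on the nitrogen, minus on one oxygen.

What becomes of the bonds that remain? N6-N2 rises to a triple bond, and this pair of atoms leaves as `N#N`. C4-N8 rises to a double bond. C3-N8 drops to a single bond. C9-C3 rises to a double bond.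

What is left behind? `C[C:4]1=[N:8][CH:3]=[CH:9][C@H](C)[C@H]1[N+](=O)[O-]` is a single six-membered ring, made up of C4, N8, C3, C9 and the two saturated carbons. C4 keeps its methyl group and C9 keeps its hydrogen, as does C3. The nitro group still stands on the ring carbon next to C4, and the second methyl group still stands on the ring carbon next to C9. C4 and C9 are stereocentres in the reactant alone, whereas the two saturated carbons are drawn as stereocentres on both sides of the arrow.

Energies are electronic, at B3LYP-D3(BJ)/def2-SVP in the gas phase, counted from the minimum at the reactant end of the path; how far a bond has come means the share made of its change in Wiberg bond order between the path's two ends. The step has a barrier of 6.4 kcal/mol and a reaction energy of -36.7 kcal/mol. At the saddle point C4-N6 measures 1.81 Å (bond order 0.57) and N2-C9 measures 1.82 Å (bond order 0.59).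

At the saddle point the two breaking bonds have come 37% of their way on the mean; its class, 376 steps computed alike, has a median of 39%, with eight of ten from 36% to 42%: this step lies at the lower edge of that span, within a point of its end. Up to a reaction energy of -35.3 kcal/mol, their median, these steps make up the more downhill half, with saddle points at a median of 38%; the other half at 39%: within a point of each other: in this class the two halves do not part; this step is of the more downhill half. Beside two other classes computed alike, from the most downhill on, each with its median reaction energy and the median of how far the bonds have come at its saddle points: this step's own class, 376 steps: -35.3 kcal/mol, 39%; 2,211 steps of the kind a Claisen-type [3,3]-sigmatropic rearrangement of an allyl vinyl or allyl aryl ether, sulfide or amine: -16.3 kcal/mol, 44%; 218 steps of the kind a [1,5]-sigmatropic shift of a silyl group around a cyclopentadiene ring: +1.8 kcal/mol, 51%. Within 3 points of the median of this step's class: there lie eight of ten or more of its steps, and so much a next step of the class has to allow for.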